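Both reactants, `[CH2:8]=[CH:7][CH2:2][C@:3](C)([CH:1]=[CH2:9])COC` and `[CH2:8]=[CH:7][CH2:2][C@@:3](C)([CH:1]=[CH2:9])C(F)(F)C(F)(F)F`, are open-chain dienes built around C3, a carbon with four carbon substituents: a methyl group, a vinyl group (C1 and C9), an allyl chain (C2, C7 and C8) and the group that varies. The varied group is methoxymethyl in one member and pentafluoroethyl in the other, and it sits on an atom that loses a bond. The methoxymethyl member runs as `COC[C@:3](C)([CH2:2][CH:7]=[CH2:8])[CH:1]=[CH2:9]>>COC/[C:3](C)=[CH:1]/[CH2:9][CH2:8][CH:7]=[CH2:2]`. In both members C8-C9 forms and C2-C3 breaks, and the reacting atoms make a ring of six atoms in a chair transition state. In each product C3 carries a double bond to C1 and keeps its methyl group and the varied group, while C2-C7 has become a double bond and C1-C9 and C7-C8 have become single bonds.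

The forecaster reasoned that the pentafluoroethyl group would fill more space at C3 than the flexible methoxymethyl group. It expected the fluorinated reactant to carry more pressure around C3, and it reasoned that stretching C2-C3 would release part of that pressure on the way to the transition state. The forecaster expected the pentafluoroethyl member to have the lower barrier, and it put a figure on the gap between the two.

Energies are given in electronic energy at ωB97M-V/def2-TZVP//B3LYP-D3(BJ)/def2-SVP in the gas phase, unless something else is named, and a barrier is counted from the reactant at its lowest located minimum. The blind forecast that the pentafluoroethyl member would have the lower barrier holds: the barrier in electronic energy above the reactant at its lowest located minimum at ωB97M-V/def2-TZVP//B3LYP-D3(BJ)/def2-SVP in the gas phase for the pentafluoroethyl member, 34.7 kcal/mol, is lower than that for the methoxymethyl member, 38.5 kcal/mol. On the size of the gap, the blind forecast of 2.0 kcal/mol for the gap by which the pentafluoroethyl member would lie below the other, both barriers taken in electronic energy above the reactant at its lowest located minimum at ωB97M-V/def2-TZVP//B3LYP-D3(BJ)/def2-SVP in the gas phase, came out 1.8 kcal/mol too small, which counts as a hit. Set side by side, the barrier in electronic energy above the reactant at its lowest located minimum at ωB97M-V/def2-TZVP//B3LYP-D3(BJ)/def2-SVP in the gas phase of the methoxymethyl member lies 3.8 kcal/mol above that of the pentafluoroethyl member.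

The breaking bond C2-C3 ends on the carbon that carries the varied group, and the forming bond C8-C9 is the other bond to look at. In the methoxymethyl member, C8-C9 at the transition state of the methoxymethyl member, 2.13 Å, and C2-C3, 2.12 Å, are about the same. In the pentafluoroethyl member, C8-C9 at the transition state of the pentafluoroethyl member, 2.16 Å, and C2-C3, 2.14 Å, are about the same. Placed on the path between reactant and product, the transition state is central in both members.

For the atoms of the ring, by bond order is meant the Wiberg bond order in the IAO basis, by charge the IAO charge, at B3LYP-D3(BJ)/def2-SVP. The two members are about the same in the C8-C9 distance, the C2-C3 distance, the charge on C8, the charge on C2 and the charge on C9, all at the transition state. At C3, which carries the varied group, the charge on C3 at the transition state of the methoxymethyl member, 0.04 e, is more positive than that at the transition state of the pentafluoroethyl member, -0.02 e.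

Turning to where the step ends, the reaction energy in electronic energy between the separate, relaxed molecules of the two sides at ωB97M-V/def2-TZVP//B3LYP-D3(BJ)/def2-SVP in the gas phase for the pentafluoroethyl member, -3.9 kcal/mol, is lower than that for the methoxymethyl member, -0.7 kcal/mol. A second pair of barriers comes from the geometry calculations themselves: the barrier in electronic energy above the reactant at its lowest located minimum at B3LYP-D3(BJ)/def2-SVP in the gas phase for the pentafluoroethyl member, 27.7 kcal/mol, is lower than that for the methoxymethyl member, 31.5 kcal/mol.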